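How does this step go: `c1cc([C:7](/[CH:8]=[CH:5]/c2ccc(OC)cc2OC)=O)c2cnc(cn12)-c1ccccc1.O=C(C[S-:9])OC>>c1(ncc2c(ccn2c1)/[C:7]([O-])=[CH:8]\[C@H:5]([S:9]CC(OC)=O)c1c(cc(OC)cc1)OC)-c1ccccc1`?

Begin with the bonds, reading the labels on the two sides. C5-S9 is the bond to be made: on the left S9 carries the negative charge and is bonded to a methylene next to the ester group, and on the right it is bonded to C5. What gives way is the double bond between C5 and C8. C5-C8 turns into a single bond. C8-C7 turns into a double bond. The oxygen on C7 is a carbonyl oxygen on the left and carries the negative charge on the right.

In kind, the step is a conjugate addition of a thiolate to an unsaturated carbonyl compound.

Now look at what surrounds these atoms. C5 carries a hydrogen and a benzene ring with two methoxy groups. C7 carries the oxygen and a fused ring system with two nitrogens, which bears a phenyl group.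

That leaves several open questions. How close does S9 stand to C5 at the transition state? How far have the bonds around C8 changed there? Which partner gives up electrons? What is the barrier, and where does the step finish? OrbMol v2 (a neural network potential) supplied energies and structures. The potential was trained to match ωB97M-V with def2-TZVPD. Geometries and energies both carry a correction from a small network taught on like steps at the potential's target DFT level.

Take the distance. The optimised structures show C5-S9 measuring 2.28 Å in the transition structure, beside C5-S9 measuring 1.87 Å in the path's last minimum.

Next, the bonds themselves. Here GFN2-xTB yielded both the charges and the Wiberg bond orders. The computation yields C5-S9 with a bond order of 0.44 at the saddle, C5-C8 with a bond order of 1.38 and C8-C7 with a bond order of 1.27.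

Which partner gives electrons? The thioglycolate thiolate has given up electron density at the saddle point, and the substrate has taken up electron density at the saddle point.

Now the energy: barriers are counted from the complex of both partners, in gas-phase electronic energy. The climb comes out as a barrier of 11.1 kcal/mol. The barrier is counted from a single conformer and arrangement of the partners, and a lower one is not ruled out.

And the far side of the step? The calculation reports a reaction energy that comes to 4.5 kcal/mol between the two end minima. The saddle point lies below the separated partners.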